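What happens to this tetrazole, and what should I make of its barrier?

Start with the groups on the atoms that react in `C[n:2]1[n:7][n:5][c:8](-c2cccc(C#N)c2)[n:1]1`. A methyl group sits on N2 and a benzene ring sits on C8. That benzene ring bears a cyano group at the meta position, and both keep all their bonds from left to right. N1, N5 and N7 bear no substituent.

The tetrazole ring has five atoms, four nitrogens and one carbon. Going round it, N2 is bonded to N7, N7 to N5, N5 to C8, C8 to N1, and N1 back to N2. N1 therefore stands between the two substituted atoms, and the pair N7 and N5 links them by the other route round the ring.

The reaction as drawn is `C[n:2]1[n:7][n:5][c:8](-c2cccc(C#N)c2)[n:1]1>>C[N-:2][N+:1]#[C:8]c1cccc(C#N)c1.[N:7]#[N:5]`. As drawn, from left to right, this step is a loss of dinitrogen from a 2,5-disubstituted tetrazole to a nitrile imine.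

Two bonds break, C8-N5 and N2-N7. These are the two bonds that tie the pair N7 and N5 to the rest of the ring, so that pair becomes a molecule of its own, and N7-N5 is a triple bond there, with nothing else on either atom. The three atoms N2, N1 and C8 remain joined as an open chain, and C8-N1 is a triple bond in it. Formal charges are new in this product: N1 carries a positive one and N2 a negative one, with the methyl group still on N2 and the benzene ring still on C8. C8-N1 and N7-N5 both stand in the ring of the tetrazole as well, so no bond forms between atoms that were apart.

B3LYP-D3(BJ)/def2-SVP for energies, geometries and harmonic frequencies alike, an ideal gas at 298.15 K and 1 atm; in this class one molecule passes through the saddle point, and barriers count from the minimum at the reactant end of the path. A Gibbs free energy of activation adds to the electronic barrier the changes in zero-point energy, thermal enthalpy and, times minus the temperature, entropy. This reaction's barrier: 44.8 kcal/mol in electronic energy, 39.8 kcal/mol in free energy; the correction is -5.0 kcal/mol. By itself the entropy term is -1.8 kcal/mol: on one molecule's way to the saddle point, translation and nearly all rotation stay as they were. 56 reactions counted for the class: a median correction of -4.3 kcal/mol, four in five between -4.9 kcal/mol and -3.9 kcal/mol; here it lies under that range. A margin of 0.6 kcal/mol around the electronic barrier less 4.3 kcal/mol took in at least four in five of these reactions: keep it for a further reaction. For this reaction the median correction gives 40.5 kcal/mol, the computed barrier 39.8 kcal/mol: a gap of 0.7 kcal/mol, outside the margin.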